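`[CH:1]#[N+:2][S-:3].CN(C)C(=O)[CH:6]=[C:5](C)C>>CN(C)C(=O)[C@@H:6]1[S:3][N:2]=[CH:1][C:5]1(C)C`

`[CH:1]#[N+:2][S-:3].C[C:5](C)=[CH:6]c1ccncc1>>C[C:5]1(C)[CH:1]=[N:2][S:3][C@H:6]1c1ccncc1`

As drawn, from left to right, either reaction is a 1,3-dipolar cycloaddition of a nitrile sulfide to an alkene.

The single change between the two structures is the group on C6: the dimethylcarbamoyl member has a dimethylamide group joined through its carbonyl carbon, and the 4-pyridyl member has a pyridine ring joined through the ring carbon opposite the ring nitrogen. Everything else is shared. One partner in each reaction is the same nitrile sulfide, a chain of C1, N2 and S3, with one hydrogen on C1, a positive charge on N2 and a negative charge on S3. The other partner is an alkene with the double bond C5-C6. C5 carries two methyl groups, and C6 carries one hydrogen and the changed group. In both reactions two new bonds form, C1-C5 and S3-C6, and none breaks. C5-C6 drops to a single bond. C1-N2, drawn triple in the nitrile sulfide, is drawn double in the product. The changed group stands directly on C6, an atom that takes a new bond. Each product is a dihydroisothiazole, a five-membered ring. Going round it from the sulfur, the atoms are S3, N2, C1, C5 and C6. The ring carries the two methyl groups on C5 and the changed group on C6.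

One set of geometries, from B3LYP-D3(BJ)/def2-SVP, serves both kinds of energy, and the harmonic frequencies come from there too; every barrier below is computed at B3LYP-D3(BJ)/def2-SVP in the gas phase; a barrier means, for both members, the height above the separated molecules; which barrier is the lower is said only for gaps over 1.0 kcal/mol; 298.15 K and 1 atm, ideal gas, are the conditions of the free energies; the free energy, unlike the electronic energy, counts that two separate molecules give up free motion to reach one saddle point.

The dimethylcarbamoyl member's barrier stands at 4.6 kcal/mol and the 4-pyridyl member's at 6.3 kcal/mol in electronic energy; between the two lies a gap of 1.7 kcal/mol, the dimethylcarbamoyl member being the lower.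

In free energy the calculation gives 17.7 kcal/mol for the dimethylcarbamoyl member and 18.5 kcal/mol for the 4-pyridyl member: the two lie 0.8 kcal/mol apart, too close to call.

From electronic energy to free energy the dimethylcarbamoyl member's barrier moves by +13.1 kcal/mol and the 4-pyridyl member's by +12.2 kcal/mol; the gap between the two, counted as the 4-pyridyl member's barrier less the dimethylcarbamoyl member's, changes from +1.7 kcal/mol to +0.8 kcal/mol, by 0.9 kcal/mol.

With 522 pairs of 364 reactions of this class counted, a barrier's move has a median size of 13.0 kcal/mol, a gap's move one of 0.5 kcal/mol, and eight of ten gaps move by no more than 1.0 kcal/mol; among the 284 pairs with a called gap in electronic energy the order is the same in free energy for 229, the other way round for 1 and too close to call for 54; this pair is one of those counted.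

When a further pair of the class is taken up, the gap in free energy is usually found within 1.0 kcal/mol of the gap in electronic energy; a barrier by itself moves by 13.0 kcal/mol in the median, at least twice as far as a gap (0.5 kcal/mol); how true the harmonic treatment is lies outside these numbers.

This pair's gap moves by 0.9 kcal/mol, within the 1.0 kcal/mol that eight of ten keep; the order of the two is called in electronic energy and too close to call in free energy.

How often such an estimate holds was counted on some computed cases of the class; for further cases it may hold less often.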